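What struck the forecaster at once in `C[C:10]1=[C:8](F)[C:4](=[O:9])[C:3](=[O:7])[O:5]1>>C[C:10]([C:8](F)=[C:4]=[O:9])=[O:5].[C-:3]#[O+:7]`? The forecaster thought that C3 would leave with its own oxygen O7 and lose both ring bonds in one event.

The step drawn here, read from left to right, is a loss of carbon monoxide from a furan-2,3-dione to an alpha-oxoketene.

You can read the rest off the drawing. The reactant is a five-membered ring. O5 joins C3 to C10, C3 carries O7, C4 carries O9, C8 carries the fluorine and C10 carries the methyl group. C8 and C10 share the ring double bond. The two bonds that break are O5-C3 and C3-C4.

Now put yourself in the forecaster's place, with no numbers at hand. How high should the climb be? The forecaster reasoned that losing so stable a diatomic would help the step along. It reasoned that leaving behind the contiguous dicarbonyl arrangement would help as well. It thought that the fluorine on C8 and the methyl group on C10 would keep the barrier down. With that it guessed a figure for the barrier.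

Which bond should stretch further? The forecaster reasoned that C3-C4 would be the weaker bond and would carry the leaving electron pair toward C3. It expected C3-C4 to stretch further, and it expected O5-C3 to stay partly bonded at the transition state.

And what about the transition state as a whole? The forecaster judged that the step would be uphill and that the bonds would be only partway broken, and it concluded that the saddle point would be central.

Let us turn to the calculation. Unless something else is named, an energy here is an electronic energy at ωB97M-V/def2-TZVP on geometries from B3LYP-D3(BJ)/def2-SVP in the gas phase, and a barrier is counted from the reactant at its lowest located minimum.

What does the whole step cost? The calculation gives a 21.6 kcal/mol reaction energy in electronic energy between the separate, relaxed molecules of the two sides at ωB97M-V/def2-TZVP//B3LYP-D3(BJ)/def2-SVP in the gas phase.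

And how high is the saddle point? On the geometries optimised at B3LYP-D3(BJ)/def2-SVP, the saddle point's and those of the minima on both sides, the barrier in electronic energy above the reactant at its lowest located minimum in the gas phase comes to 31.5 kcal/mol at B3LYP-D3(BJ)/def2-SVP, 30.4 kcal/mol at B3LYP/6-31G(d), 33.3 kcal/mol at M06-2X/6-31G(d), 36.9 kcal/mol at ωB97X-D/def2-SVP and 30.7 kcal/mol at ωB97M-V/def2-TZVP. The blind forecast of 33.0 kcal/mol for the barrier in electronic energy above the reactant at its lowest located minimum at ωB97M-V/def2-TZVP//B3LYP-D3(BJ)/def2-SVP in the gas phase came out 2.3 kcal/mol too high.

Now to the geometry. Take the breaking carbon-oxygen bond: the path opens with O5-C3 at 1.39 Å at the reactant end of the path and reaches O5-C3 at 2.22 Å at the transition state. The forecast of 1.75 Å for O5-C3 came out 0.47 Å too short.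

And the breaking carbon-carbon bond? You read C3-C4 at 1.56 Å at the reactant end of the path and then C3-C4 at 2.19 Å at the transition state. The forecast of 2.05 Å for C3-C4 came out 0.14 Å too short, which counts as a hit. But the guess that C3-C4 would stretch further does not hold: O5-C3 has stretched more.

You need one convention for what comes next: the charges are IAO charges and the bond orders are of Wiberg's kind, in the IAO basis, at B3LYP-D3(BJ)/def2-SVP. Among the bonds that remain, you find a bond order of 1.66 for O5-C10 at the transition state, a bond order of 2.44 for C3-O7 and a bond order of 1.44 for C4-C8. Beside them stand a bond order of 1.13 for C8-C10 and a bond order of 2.00 for C4-O9.

What do the atoms of the breaking bonds carry? You begin with O5 with a charge of -0.31 e at the reactant end of the path and arrive at O5 with a charge of -0.41 e at the transition state. The departing carbon goes from C3 with a charge of 0.47 e at the reactant end of the path to C3 with a charge of 0.25 e at the transition state. Its ring neighbour goes from C4 with a charge of 0.27 e at the reactant end of the path to C4 with a charge of 0.41 e at the transition state.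

So how far along are the two breaking bonds? Compare them directly: the bond order of O5-C3 at the transition state, 0.17, is smaller than that of C3-C4, 0.27. Measured against the product, O5-C3 has covered 84% of the way to its product bond order at the transition state, and C3-C4 has covered 69% of the way to its product bond order. On average the two breaking bonds stand at 76% of their change in bond order. The blind forecast that the transition state would be central does not hold: the saddle point is late.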